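Question: what is each molecule in the step `C[C:8](=[CH2:9])[CH-:3][N+:1]#[C:4]c1ccc(Br)cc1>>C[C:8]1=[CH:3][N:1]=[C:4](c2ccc(Br)cc2)[CH2:9]1`, and which bonds are new or gone between its two sides?

On the reactant side a para-bromophenyl group sits on C4 and a methyl group sits on C8. C9 is the methylene end of the double bond to C8, and C3, with a single hydrogen, joins that vinyl unit to N1. As drawn, from left to right, this step is a 1,5-electrocyclisation of a C-vinyl nitrile ylide.

The reactant is an open chain with two formal charges, minus on C3 and plus on N1, and N1 is triply bonded to C4. The product is a neutral five-membered ring of four carbons and one nitrogen. The new bond is C4-C9, between the two ends of that chain, and no atom pair bonded in the reactant is parted in the product. C8-C9 drops to a single bond and C3-C8 rises to a double bond. C4-N1, triple in the reactant, is drawn double in the product. Neither C3 nor N1 carries a formal charge on the product side. C9, with its two hydrogens, is the one ring atom outside both double bonds.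

Throughout this class one molecule becomes another; the level is B3LYP-D3(BJ)/def2-SVP in the gas phase, for geometries and harmonic frequencies too; for both reaction energies the reactant side's energy is taken off the product side's: a difference between the reactant and the product, each at its lowest located minimum. The electronic reaction energy of this step, -42.7 kcal/mol, becomes -40.9 kcal/mol with zero-point energy: the correction amounts to +1.8 kcal/mol. Zero-point energy is what vibrations hold even at absolute zero; as many molecules leave as entered, and what changes is how stiff the vibrations are. Leaving the class aside and counting all 14,077 computed steps in which one molecule becomes another, none larger than 26 non-hydrogen atoms, the middle one of the corrections is 0.0 kcal/mol; four in five stay between -0.9 kcal/mol and +1.8 kcal/mol; for any such step of a class not counted here the electronic reaction energy stands as the estimate; margin 1.8 kcal/mol. +1.9 kcal/mol is the median correction of 99 counted steps of this one class; four in five of them lie from +1.6 kcal/mol to +2.1 kcal/mol; the step told here stands inside that range. The reaction energy with zero-point energy of a further step of this class is estimated by its electronic reaction energy plus 1.9 kcal/mol, the margin being 0.3 kcal/mol, as far as that range reaches from the median; such a margin covers the correction alone and says nothing of how accurate either reaction energy is. On this step the coarser rule adds nothing: -42.7 kcal/mol against -40.9 kcal/mol computed, 1.8 kcal/mol apart, inside the coarser rule's margin of 1.8 kcal/mol. Worked with the class's median, -42.7 kcal/mol plus 1.9 kcal/mol comes to -40.8 kcal/mol, 0.1 kcal/mol from the computed -40.9 kcal/mol, inside the class's margin of 0.3 kcal/mol; here the class's rule comes nearer. B3LYP-D3(BJ)/def2-SVP puts this step's electronic reaction energy too high: on the same geometries ωB97M-V/def2-TZVP gives -50.3 kcal/mol.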